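The tert-butoxy member: `CC(C)(C)O[C@@H:5]1[C:4](C)=[CH:2][O:6]1>>CC(C)(C)O/[CH:5]=[C:4](\C)[CH:2]=[O:6]`. The acetyl member: `CC(=O)[C@@H:5]1[O:6][CH:2]=[C:4]1C>>CC(=O)/[CH:5]=[C:4](\C)[CH:2]=[O:6]`. Read from left to right, both reactions drawn here are of one class: each is a four-electron ring opening of a 2H-oxete.

Both reactants share one core: a four-membered ring of one oxygen and three carbons, with a methyl group on one ring carbon and a substituent on the saturated ring carbon. Walking round the ring, O6 is joined to C2, which carries one hydrogen; C2 is double-bonded to C4, which carries the methyl group; C4 is joined to C5, and C5 closes back onto O6. The bond changes are the same in both reactions. O6-C5 breaks and the ring opens, and no new bond forms between separate atoms. O6-C2 rises to a double bond, C4-C5 rises to a double bond, and C2-C4 drops to a single bond. The one thing changed is the group on C5, an atom that loses its bond to O6. The tert-butoxy member has a tert-butoxy group there, attached through its oxygen; the acetyl member has an acetyl group, attached through its carbonyl carbon. The tert-butoxy member ends as an open-chain unsaturated aldehyde with the tert-butoxy group on the alkene carbon C5. The acetyl member ends as an open chain with an aldehyde at C2 and a methyl ketone on C5.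

The kind of energy and the level stay the same throughout: electronic energy, at B3LYP-D3(BJ)/def2-SVP; for either member a barrier is the height above the reactant at its lowest located minimum; no structure is optimised anew in the solvent model: the geometries are the gas-phase ones; no lower barrier is named where the two lie within 1.0 kcal/mol. In the gas phase the barrier is 11.3 kcal/mol for the tert-butoxy member and 27.0 kcal/mol for the acetyl member: the two lie 15.7 kcal/mol apart, and the tert-butoxy member has the lower barrier. The tert-butoxy member comes to a barrier of 10.1 kcal/mol in a conductor-like polarizable continuum model of toluene, the acetyl member to one of 26.7 kcal/mol; the gap is 16.6 kcal/mol, and the lower barrier is the tert-butoxy member's. With the change of medium the tert-butoxy member's barrier moves by -1.2 kcal/mol and the acetyl member's by -0.3 kcal/mol; the acetyl member's barrier less the tert-butoxy member's makes a gap of +15.7 kcal/mol before the change and of +16.6 kcal/mol after, a move of 0.9 kcal/mol. Across 368 counted pairs of 264 reactions in this class, the same change of medium moves a barrier by 1.0 kcal/mol in the median and a pair's gap by 0.2 kcal/mol, sizes without sign; eight of ten gaps move by 0.5 kcal/mol or less; counted over the 296 pairs whose gap is called in the gas phase: the same order in the conductor-like model of toluene in 289, the other order in none, too close to call in 7; this pair is one of those counted. When a further pair of the class is taken up, the estimate of the gap in the conductor-like model of toluene is the gap in the gas phase, to within 0.5 kcal/mol in eight cases of ten; the barriers themselves move at least twice as far: 1.0 kcal/mol in the median against 0.2 kcal/mol; these numbers leave aside how near the continuum model comes to the truth. With 0.9 kcal/mol, the move of this pair's gap lies beyond the allowance of 0.5 kcal/mol; and the order stands: the lower barrier is the tert-butoxy member's in the gas phase and in the conductor-like model of toluene.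

How often such an estimate holds was counted on some computed cases of the class; for further cases it may hold less often.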